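Look at the bromo member as drawn, `C[C:1](=O)[O:5]/[C:3](C)=[C:2](/Br)[C:6](=[O:9])C(F)(F)F`, and read off what sits on the reacting atoms. C1 is the carbonyl carbon of an acetyl group, and it is bonded to O5. O5 sits on C3, which carries a methyl group and is double-bonded to C2. C2 carries the bromine and is bonded to C6. C6 bears the trifluoromethyl group and is double-bonded to O9.

What happens in the step? With labels, the reaction runs `C[C:1](=O)[O:5]/[C:3](C)=[C:2](/Br)[C:6](C(F)(F)F)=[O:9]>>C[C:1](=O)[O:9]/[C:6](C(F)(F)F)=[C:2](/Br)[C:3](C)=[O:5]`. O9-C1 forms and O5-C1 breaks, so the acetyl group moves from the oxygen on the methyl side to the oxygen on the trifluoromethyl side. Along the chain between those two oxygens, C3-O5 rises to a double bond and C6-C2 rises to a double bond. O9-C6 drops to a single bond, and C2-C3 drops to a single bond. You can see the result in the product, `CC(=O)O/C(=C(/Br)C(C)=O)C(F)(F)F`.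

All four members share these changes. What differs? The one group on C2, the middle carbon of the chain, two bonds from O5 and two bonds from O9. You can sort the four members into two pairs. In the bromo member and in the fluoro member, `C[C:1](=O)[O:5]/[C:3](C)=[C:2](/F)[C:6](=[O:9])C(F)(F)F`, a single halogen atom sits on C2. In the formyl member, `C[C:1](=O)[O:5]/[C:3](C)=[C:2](/C=O)[C:6](=[O:9])C(F)(F)F`, and the nitro member, `C[C:1](=O)[O:5]/[C:3](C)=[C:2](\[C:6](=[O:9])C(F)(F)F)[N+](=O)[O-]`, C2 carries a group with oxygen of its own. The formyl group is attached through carbon, and the nitro group through a nitrogen with a formal positive charge.

What would a forecaster expect who saw the structures and no numbers? The forecaster reasoned that the acetyl fragment would carry partial positive character at the transition state. The forecaster pictured the unit from O5 to O9 as a delocalized anion, with negative charge on O5, O9 and C2. It reasoned that the group on C2 would therefore control the barrier. An acceptor should lower that barrier, and a donor should raise it. The forecaster judged that nitro would be the strongest acceptor, so it expected the lowest barrier there. Formyl should come next, taking up charge less strongly than nitro. The forecaster thought that the two halogens would have no such ability to accept charge. It reasoned that polarizable bromine would tolerate the charge next to it, and that it should give some stabilisation. The forecaster expected the highest barrier for fluoro, whose tight lone pairs should sit on the charge-bearing carbon.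

How high do the four barriers come out? One convention first: barriers are counted from the reactant at its lowest located minimum; unless something else is named they are given in electronic energy, in the gas phase, at ωB97M-V/def2-TZVP//B3LYP-D3(BJ)/def2-SVP. The blind forecast that the barriers would rise in the order the nitro member, the formyl member, the bromo member and the fluoro member does not hold: in rising order of the barrier in electronic energy above the reactant at its lowest located minimum at ωB97M-V/def2-TZVP//B3LYP-D3(BJ)/def2-SVP in the gas phase: the formyl member, 11.6 kcal/mol; the bromo member, 14.9 kcal/mol, and the nitro member, 14.9 kcal/mol, about the same; the fluoro member, 18.3 kcal/mol. Across the four members the calculation spans a range of 6.7 kcal/mol between the lowest and the highest value of the barrier in electronic energy above the reactant at its lowest located minimum at ωB97M-V/def2-TZVP//B3LYP-D3(BJ)/def2-SVP in the gas phase in the series. Beside it stands a range of 5.9 kcal/mol between the lowest and the highest value of the barrier in electronic energy above the reactant at its lowest located minimum at B3LYP-D3(BJ)/def2-SVP in the gas phase in the series.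

What else changes from member to member? Take the reaction energy, where you can start from a reaction energy of -0.3 kcal/mol in electronic energy between the separate, relaxed molecules of the two sides at ωB97M-V/def2-TZVP//B3LYP-D3(BJ)/def2-SVP in the gas phase for the bromo member. Beside it stands a reaction energy of -0.2 kcal/mol in electronic energy between the separate, relaxed molecules of the two sides at ωB97M-V/def2-TZVP//B3LYP-D3(BJ)/def2-SVP in the gas phase for the fluoro member. Then comes a reaction energy of 0.8 kcal/mol in electronic energy between the separate, relaxed molecules of the two sides at ωB97M-V/def2-TZVP//B3LYP-D3(BJ)/def2-SVP in the gas phase for the formyl member. Next to that you find a reaction energy of 1.7 kcal/mol in electronic energy between the separate, relaxed molecules of the two sides at ωB97M-V/def2-TZVP//B3LYP-D3(BJ)/def2-SVP in the gas phase for the nitro member.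

Now go to the saddle point itself and look at the two distances to the travelling carbon. O9-C1 at the transition state of the bromo member, 1.78 Å, and O5-C1, 1.79 Å, are about the same, and O9-C1 at the transition state of the fluoro member, 1.81 Å, and O5-C1, 1.81 Å, are about the same. O5-C1 at the transition state of the formyl member, 1.81 Å, is longer than O9-C1, 1.77 Å, and O5-C1 at the transition state of the nitro member, 1.83 Å, is longer than O9-C1, 1.79 Å.

By bond order is meant the Wiberg bond order in the IAO basis, by charge the IAO charge, at B3LYP-D3(BJ)/def2-SVP. How far has each of the two bonds come at that point? O9-C1 has made 44% of its change in bond order at the transition state of the bromo member, while O5-C1 has made 57% of its change in bond order. O9-C1 has made 43% of its change in bond order at the transition state of the fluoro member, while O5-C1 has made 57% of its change in bond order. O9-C1 has made 45% of its change in bond order at the transition state of the formyl member, and O5-C1 has made 56% of its change in bond order. O9-C1 has made 45% of its change in bond order at the transition state of the nitro member, and O5-C1 has made 60% of its change in bond order. For that one member the calculation adds a plain statement: at the transition state of the nitro member, O9-C1 is less advanced than O5-C1.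

What about the carbon on its way between the oxygens? The optimised structures show a charge of 0.55 e on C1 at the transition state of the bromo member and a charge of 0.55 e on C1 at the transition state of the fluoro member. Their two partners have a charge of 0.55 e on C1 at the transition state of the formyl member and a charge of 0.55 e on C1 at the transition state of the nitro member.

And the oxygen that receives the acetyl group? Here you read a charge of -0.38 e on O9 at the transition state of the bromo member and a charge of -0.39 e on O9 at the transition state of the fluoro member. The other pair has a charge of -0.36 e on O9 at the transition state of the formyl member and a charge of -0.36 e on O9 at the transition state of the nitro member.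

Where, finally, does the saddle point stand along the path? The transition state is central in all four members.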